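`CCC[C:3]1=[CH:1][C@@H:6](C)[S:2](=O)(=O)[CH2:9]1>>CCC[C:3](/[CH:1]=[CH:6]/C)=[CH2:9].O=[S:2]=O`

`C[C@H:6]1[CH:1]=[C:3](C2CCC2)[CH2:9][S:2]1(=O)=O>>C/[CH:6]=[CH:1]/[C:3](C1CCC1)=[CH2:9].O=[S:2]=O`

One class holds both reactions shown: taken from left to right as drawn, either one is a cheletropic loss of sulfur dioxide from a 3-sulfolene to a diene.

The propyl member and the cyclobutyl member share one five-membered ring, the sole molecule on the left-hand side of each reaction: C3 is bonded to C1, C1 to C6, C6 to S2, S2 to C9 and C9 back to C3, with C1 and C3 joined by a double bond, two oxygens on S2 and a methyl group on C6. The right-hand side of each reaction holds two molecules: sulfur dioxide, made up of S2 and its two oxygens, and an open-chain diene whose carbon sequence runs C9, C3, C1, C6. The bonds C6-S2 and C9-S2 are gone on the right-hand side. There, C6-C1 and C3-C9 rise to double bonds, and C1-C3 drops to a single bond. One group is changed: a propyl group in the propyl member, a cyclobutyl group in the cyclobutyl member. On both sides it sits directly on C3, an atom whose bonds change: on the left-hand side C3 is the ring atom between C1 and C9, and on the right-hand side it is an inner carbon of the diene.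

Neither the kind of energy nor the level changes: each number is an electronic reaction energy at B3LYP-D3(BJ)/def2-SVP; the same structures, those optimised in the gas phase, are used in both media; lower means more negative or less positive, and a lower member is named only where the two differ by more than 1.0 kcal/mol; either member's reaction energy is a difference between the separate, relaxed molecules of the two sides: right-hand side less left-hand side.

In the gas phase, 11.3 kcal/mol is computed as the reaction energy of the propyl member, 10.0 kcal/mol as that of the cyclobutyl member: a difference of 1.3 kcal/mol, and the cyclobutyl member lies lower.

The propyl member's reaction energy in a conductor-like polarizable continuum model of toluene amounts to 13.0 kcal/mol, the cyclobutyl member's to 11.8 kcal/mol; the cyclobutyl member's reaction energy is the lower of the two, by 1.2 kcal/mol.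

Subtracting the propyl member's reaction energy from the cyclobutyl member's gives the energy of a formal exchange: the cyclobutyl member's reaction forwards, the propyl member's backwards.

The shifts from the gas phase to the conductor-like model of toluene are +1.7 kcal/mol (the propyl member) and +1.8 kcal/mol (the cyclobutyl member); with its sign, the difference is -1.3 kcal/mol before and -1.2 kcal/mol after the change, 0.1 kcal/mol apart.

From 285 reactions of this class 365 pairs were formed and counted: a pair's difference changes by a median of 0.2 kcal/mol, against 1.7 kcal/mol for a reaction energy alone, both as sizes; in eight pairs out of ten the change is 0.5 kcal/mol or less; for the 269 pairs that can be ranked in the gas phase, the ranking in the conductor-like model of toluene is the same in 262, reversed in none and too close to call in 7; this pair was itself counted.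

Given a further pair from this class, estimate the difference in the conductor-like model of toluene by the one in the gas phase; eight times out of ten the two lie within 0.5 kcal/mol; the lower member stays the lower in 262 of 269 pairs that can be ranked; one reaction energy alone shifts by 1.7 kcal/mol in the median, at least double the 0.2 kcal/mol of a difference; the 0.5 kcal/mol reflects how the differences scatter, not how accurate the continuum model is.

This pair's own difference changes by 0.1 kcal/mol between the two settings, within the rule's 0.5 kcal/mol; and the cyclobutyl member keeps the lower reaction energy from the gas phase to the conductor-like model of toluene.

How often such an estimate holds was counted on some computed cases of the class; for further cases it may hold less often.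

B3LYP-D3(BJ)/def2-SVP puts the gas-phase reaction energies too low: on the same geometries ωB97M-V/def2-TZVP gives +19.2 kcal/mol for the propyl member and +18.8 kcal/mol for the cyclobutyl member.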